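I start from the drawing. The step is `CC(=O)[C:8]#[N+:3][N-:1]C.CC[C:4](C)=[CH2:6]>>CC[C@:4]1(C)[N:1](C)[N:3]=[C:8](C(C)=O)[CH2:6]1`. On the left stands a chain of three atoms, C8, N3 and N1. C8 carries the acetyl group. N1 carries a methyl group and the formal negative charge. N3 stands in the middle with the formal positive charge and nothing else on it. The partner is an alkene. Its C4 carries a methyl group and an ethyl group, and its C6 is a methylene end with two hydrogens. So the two ends of the alkene differ, and the two ends of the chain differ too.

Now I pair them up. C8, the end with the acetyl group, goes to the methylene end: C8-C6 is a new bond. N1, the end with the methyl group, goes to the substituted carbon: N1-C4 is a new bond. Those are the two bonds that form. C6-C4 drops to a single bond. C8-N3 is drawn as a triple bond on the left and as a double bond in the product. The new ring has five atoms: C4, N1, N3, C8 and C6. C4 ends up with methyl, ethyl, N1 and C6 on it.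

The step drawn here, read from left to right, is a 1,3-dipolar cycloaddition of a nitrile imine to an alkene.

I fix my terms now. Bond orders are Wiberg bond orders in the IAO basis and charges are IAO charges. Barriers are counted from the complex of the two partners; unless something else is named they are given in electronic energy, in the gas phase, at B3LYP-D3(BJ)/def2-SVP.

Where does the transition state lie? The transition state lies at 16% of the stretch of the path in which the bonds change. My eye goes to C8 and C6, then to N1 and C4. At 16% of the stretch of the path in which the bonds change the electronic energy at B3LYP-D3(BJ)/def2-SVP in the gas phase is 7.4 kcal/mol above the complex of the two partners, with C8-C6 at 2.23 Å (bond order 0.24), N1-C4 at 2.87 Å (0.08).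

How high is the climb? It comes out as a barrier of 7.4 kcal/mol above the complex of the two partners, in electronic energy at B3LYP-D3(BJ)/def2-SVP in the gas phase. Beside it stands a barrier of 9.7 kcal/mol above the complex of the two partners, in electronic energy at ωB97M-V/def2-TZVP//B3LYP-D3(BJ)/def2-SVP in the gas phase.

Is that transition state early or late? Early or late is judged here by the bond orders: on average the two forming bonds have come 16% of their way at the transition state (early under 40%, late over 60%), which makes it early; the place on the way, in per cent of the stretch, is a second measure.

Do C8-C6 and N1-C4 change together, or one after the other? Along the path N1-C4 lags behind C8-C6. I pin each bond down on the stretch. C8-C6 reaches half of its change at 27% of the stretch of the path in which the bonds change, and N1-C4 reaches half of its change at 66% of that stretch. Along the path the bonds change in one stage.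

Now I watch N1 and C4, with C8 and C6 beside them. At 74% of the stretch of the path in which the bonds change the electronic energy at B3LYP-D3(BJ)/def2-SVP in the gas phase is 22.2 kcal/mol below the complex of the two partners, with C8-C6 at 1.53 Å (bond order 0.94), N1-C4 at 2.13 Å (0.55). The path goes on beyond the point at 74% of that stretch: the energy there is still 40.3 kcal/mol above the minimum at the product end of the path. For the whole step I note a -62.5 kcal/mol reaction energy between the minima at the two ends of the path, in electronic energy at B3LYP-D3(BJ)/def2-SVP in the gas phase.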